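`C=[C:4]([C:7](N)=O)/[CH:1]=[N:6]/N`

Let us begin with what sits around the reacting atoms. C4 carries a terminal methylene and the carboxamide carbon C7, and it is joined to C1. C1 has a double bond to N6, and N6 bears an amino group. On the board we write the step as `C=[C:4]([C:7](N)=O)/[CH:1]=[N:6]/N>>C=[C:4]=[CH:1][N:6](N)[C:7](N)=O`. On the right side C4 is the central carbon of an allene, and N6 carries the amino group and C7 as well. So C7-N6 forms and C7-C4 breaks. C4-C1 rises to a double bond, and C1-N6 drops to a single bond. The reacting atoms C7, C4, C1 and N6 form a ring of four atoms at the transition state.

What should we anticipate from such a drawing? One would expect a costly climb, because a cycle of four atoms would be hard to reach and the allene would add to the bill. The forecaster expected the new amide-type bond to pay back only part of that. The forecaster reasoned that the carbonyl oxygen would make C7 electrophilic. It reasoned that the amino group would make the lone pair on N6 more nucleophilic. The forecaster concluded that N6 would attack C7 while C7-C4 would still stand. It expected C7-C4 to stretch and let go only afterwards. It reasoned that this separation would give a path in two stages through its single transition state. It expected the transition state to sit roughly midway between the two ends.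

Now we turn to the calculation. What follows is electronic energy at B3LYP-D3(BJ)/def2-SVP in the gas phase wherever nothing else is named, with each barrier counted from the minimum at the reactant end of the path. By bond order is meant the Wiberg bond order in the IAO basis. Our eyes go to C7 and its two partners, N6 and C4: 25% into the stretch of the path in which the bonds change, the electronic energy at B3LYP-D3(BJ)/def2-SVP in the gas phase stands at 57.5 kcal/mol above the minimum at the reactant end of the path; C7-N6 is 1.88 Å long (bond order 0.30), C7-C4 is 1.70 Å long (0.81). Where does the transition state lie? The transition state comes at 45% of the stretch of the path in which the bonds change. The blind forecast that the transition state would be central holds: judged by how far the bond changes have come, the transition state is central. The climb to the saddle point comes out as a 72.1 kcal/mol barrier in electronic energy above the minimum at the reactant end of the path at B3LYP-D3(BJ)/def2-SVP in the gas phase. Beside it stands a 70.9 kcal/mol barrier in electronic energy above the minimum at the reactant end of the path at ωB97M-V/def2-TZVP//B3LYP-D3(BJ)/def2-SVP in the gas phase. As for the height, the blind forecast of 41.0 kcal/mol for the barrier in electronic energy above the minimum at the reactant end of the path at B3LYP-D3(BJ)/def2-SVP in the gas phase was 31.1 kcal/mol too low. Concerning the sequence of C7-N6 and C7-C4, the blind forecast that C7-N6 would change before C7-C4 along the path has the numbers leaning for it: the bond orders early in the path put C7-N6 ahead, though the lead is not large enough on every measure for a firm call. The forecast that the path would run in two stages does not hold: along the path the bonds change in one stage. We stay with C7, N6 and C4 past the saddle point: 99% into the stretch of the path in which the bonds change, the electronic energy at B3LYP-D3(BJ)/def2-SVP in the gas phase stands at 31.1 kcal/mol above the minimum at the reactant end of the path; C7-N6 is 1.45 Å long (bond order 0.93), C7-C4 is 2.78 Å long (0.01). At 99% of that stretch the path is not yet at its end: the energy there lies 10.0 kcal/mol above the minimum at the product end of the path. The step as a whole has a reaction energy in electronic energy between the minima at the two ends of the path at B3LYP-D3(BJ)/def2-SVP in the gas phase that comes to 21.1 kcal/mol.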